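I start at the reactant end of the path, with the two molecules as drawn. The reaction is `COC(=O)[CH:3]=[N+:5]=[N-:4].c1coc([C:2]#[N:7])n1>>COC(=O)[C@@H:3]1[N:5]=[N:4][N:7]=[C:2]1c1ncco1`. I take the left side. In the diazo compound, C3 carries one hydrogen and a methyl ester group, and a double bond joins it to N5. N5 bears the formal plus charge. A second double bond joins N5 to N4, and N4 bears the formal minus charge. So C3, N5 and N4 make up a chain of three atoms. In the nitrile, C2 sits on the oxazole ring, and a triple bond joins it to N7.

Now the right side. I trace the new ring: C3 to C2, C2 to N7, N7 to N4, N4 to N5, N5 back to C3. That is a ring of five atoms. The ester group stays on C3. The oxazole ring stays on C2. C3 now has four neighbours: the ester carbon, its hydrogen, N5 and C2. The formal charges are gone from the drawing.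

I list the bonds. Two bonds form: C3-C2 and N4-N7. C3-N5 drops to a single bond. C2-N7 is drawn triple on the left and double on the right. N5-N4 is drawn double on both sides.

As drawn, from left to right, this step is a 1,3-dipolar cycloaddition of a diazo compound to a nitrile.

The drawing ends there. My task now is to walk the path between the two sides, and I fix my terms for that. The level is B3LYP-D3(BJ)/def2-SVP in the gas phase and the energies are given in electronic energy, unless something else is named; a barrier is counted from the complex of the two partners. Bond orders are Wiberg bond orders in the IAO basis.

Where does the transition state lie? The transition state comes at 42% of the stretch of the path in which the bonds change. I look there at C3-C2 and N4-N7. 42% into the stretch of the path in which the bonds change, the electronic energy at B3LYP-D3(BJ)/def2-SVP in the gas phase stands at 26.4 kcal/mol above the complex of the two partners; C3-C2 is 1.96 Å long (bond order 0.46), N4-N7 is 2.26 Å long (0.30). I commit to that geometry and take the height of this saddle point. The transition state carries a barrier of 26.4 kcal/mol in electronic energy above the complex of the two partners at B3LYP-D3(BJ)/def2-SVP in the gas phase. Beside it I place a barrier of 27.1 kcal/mol in electronic energy above the complex of the two partners at ωB97M-V/def2-TZVP//B3LYP-D3(BJ)/def2-SVP in the gas phase.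

How far have the bond changes come at this saddle point? Judged by how far the bond changes have come at the transition state, 37% on average (under 40% early, over 60% late), the transition state is early; the per cent of the stretch says where it lies on the way, which is another measure.

Do C3-C2 and N4-N7 change together, or one after the other? Along the path N4-N7 lags behind C3-C2. I note that and go on. Along the path the bonds change in one stage.

On the far side of the transition state I read C3-C2 and N4-N7 once more. 75% into the stretch of the path in which the bonds change, the electronic energy at B3LYP-D3(BJ)/def2-SVP in the gas phase stands at 15.3 kcal/mol above the complex of the two partners; C3-C2 is 1.58 Å long (bond order 0.88), N4-N7 is 1.90 Å long (0.68). At 75% of that stretch the path is not yet at its end: the energy there lies 15.7 kcal/mol above the minimum at the product end of the path. The whole step carries a -0.4 kcal/mol reaction energy in electronic energy between the minima at the two ends of the path at B3LYP-D3(BJ)/def2-SVP in the gas phase.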